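In `C[B:3](C)[C@H:8]1[CH:7]=[CH:2][CH:9]=[C:6]1c1ccoc1` a dimethylboryl group and a furyl group sit on adjacent carbons of a cyclopentadiene ring. The ring has five carbons. C8 carries the boron, B3, and a hydrogen, and it is the one saturated ring carbon. Its two ring neighbours differ: C7 bears a hydrogen, while C6 bears the furyl group. The double bonds of the ring run between C7 and C2 and between C9 and C6.

Where can the boron go? Two paths are computed, and each takes it from C8 to a neighbouring ring carbon. The shift away from the group is drawn as `C[B:3](C)[C@H:8]1[CH:7]=[CH:2][CH:9]=[C:6]1c1ccoc1>>C[B:3](C)[C@@H:7]1[CH:8]=[C:6](c2ccoc2)[CH:9]=[CH:2]1`. Here B3-C7 forms, B3-C8 breaks, C8-C6 rises to a double bond, C2-C9 rises to a double bond, C7-C2 drops to a single bond and C9-C6 drops to a single bond. The furyl group stays on a carbon of a ring double bond.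

The shift onto the substituted carbon is drawn as `C[B:3](C)[C@H:8]1[CH:7]=[CH:2][CH:9]=[C:6]1c1ccoc1>>C[B:3](C)[C@@:6]1(c2ccoc2)[CH:8]=[CH:7][CH:2]=[CH:9]1`. Here B3-C6 forms, B3-C8 breaks, C8-C7 rises to a double bond, C9-C2 rises to a double bond, C6-C9 drops to a single bond and C2-C7 drops to a single bond. C6 ends up bearing both the boron and the furyl group, and it belongs to neither double bond of the ring.

What should the structures alone lead one to expect? The forecaster pictured both shifts as the same kind of move, with the boron bridging the old and the new carbon. It reasoned that what sits on the destination carbon would set the difference. On the way to C6 the dimethylboryl and furyl groups should be forced into close contact. The furyl ring should also twist out of the plane it shares with the diene. That path would cost the furyl group its conjugation with the diene as well. At C7 the boron should meet a plain methine, and the furyl group should stay conjugated throughout. The forecaster expected that the shift away from the group would have the lower barrier. It also guessed a size for the gap between the two barriers.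

From here on, energies are given in electronic energy at ωB97M-V/def2-TZVP//B3LYP-D3(BJ)/def2-SVP in the gas phase, unless something else is named, and a barrier is counted from the reactant at its lowest located minimum. For the pair of barriers, the blind forecast that the shift away from the group path would have the lower barrier holds: the barrier in electronic energy above the reactant at its lowest located minimum at ωB97M-V/def2-TZVP//B3LYP-D3(BJ)/def2-SVP in the gas phase on the shift onto the substituted carbon path, 7.9 kcal/mol, is higher than that on the shift away from the group path, 4.1 kcal/mol. The blind forecast of 3.0 kcal/mol for the gap by which the shift away from the group path would lie below the other, both barriers taken in electronic energy above the reactant at its lowest located minimum at ωB97M-V/def2-TZVP//B3LYP-D3(BJ)/def2-SVP in the gas phase, came out 0.8 kcal/mol too small, which counts as a hit.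

How far has each path come at its saddle point? For this and for the atoms' charges, the charges are IAO charges and the bond orders are of Wiberg's kind, in the IAO basis, at B3LYP-D3(BJ)/def2-SVP. The shift away from the group shows lengths of 1.75 Å for B3-C7 and 1.80 Å for B3-C8 at the transition state of the shift away from the group path. Placed on the way from reactant to product, the transition state of the shift away from the group path is central. Turning to the other path, the saddle point shows lengths of 1.77 Å for B3-C6 and 1.87 Å for B3-C8 at the transition state of the shift onto the substituted carbon path. By the same measure, the transition state of the shift onto the substituted carbon path is late.

What do the reacting atoms carry at these two points? The boron has 0.27 e on B3 at the transition state of the shift away from the group path, set beside 0.29 e on B3 at the transition state of the shift onto the substituted carbon path. The atom receiving the boron holds -0.20 e on C7 at the transition state of the shift away from the group path in one case and -0.06 e on C6 at the transition state of the shift onto the substituted carbon path in the other. For the atom that the boron leaves, the charge on C8 at the transition state of the shift away from the group path, -0.20 e, and that at the transition state of the shift onto the substituted carbon path, -0.18 e, are about the same.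

Where do the two paths stand against each other? The barrier in electronic energy above the reactant at its lowest located minimum at ωB97M-V/def2-TZVP//B3LYP-D3(BJ)/def2-SVP in the gas phase of the shift onto the substituted carbon path lies 3.8 kcal/mol above that of the shift away from the group path. Read for the pair, the shift away from the group path is favoured over the shift onto the substituted carbon path, of the paths computed. The level used for the geometries gives barriers of its own. The barrier in electronic energy above the reactant at its lowest located minimum at B3LYP-D3(BJ)/def2-SVP in the gas phase on the shift away from the group path, 4.7 kcal/mol, is lower than that on the shift onto the substituted carbon path, 10.0 kcal/mol.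

And the two products? The reaction energy in electronic energy between the separate, relaxed molecules of the two sides at ωB97M-V/def2-TZVP//B3LYP-D3(BJ)/def2-SVP in the gas phase on the shift away from the group path, 1.3 kcal/mol, is lower than that on the shift onto the substituted carbon path, 5.8 kcal/mol.

One distance remains, that of the bond which both paths break. B3-C8 at the transition state of the shift onto the substituted carbon path, 1.87 Å, is longer than that bond at the transition state of the shift away from the group path, 1.80 Å. Does the B3-C8 distance at the transition state go along with the barrier? In this pair the lower barrier in electronic energy above the reactant at its lowest located minimum at ωB97M-V/def2-TZVP//B3LYP-D3(BJ)/def2-SVP in the gas phase goes with the shorter B3-C8 distance at the transition state.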